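Take this one slowly with me, atom by atom. Start at the reactant end of the path, with the step as drawn: `CC/[CH:8]=[N+:2](/C)[O-:9].C/[CH:3]=[CH:7]\OC(F)(F)F>>CC[C@@H:8]1[N:2](C)[O:9][C@H:3](C)[C@@H:7]1OC(F)(F)F`. As drawn, from left to right, this step is a 1,3-dipolar cycloaddition of a nitrone to an alkene.

Look at the left-hand side. The first molecule, `CC/[CH:8]=[N+:2](/C)[O-:9]`, carries a double bond between C8 and N2, with a formal positive charge on N2 and a formal negative charge on O9. C8 bears an ethyl group, and N2 bears a methyl group. The second molecule, `C/[CH:3]=[CH:7]\OC(F)(F)F`, has its double bond between C3 and C7. C3 bears a methyl group, and C7 bears a trifluoromethoxy group, attached through its oxygen.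

Now look at the right-hand side and find the same atoms: C8, N2, O9, C3 and C7 stand in one ring of five atoms. Two new bonds close that ring: C8-C7 forms, and O9-C3 forms. Each of them joins one molecule to the other. In the drawing, C8-N2 drops to a single bond, and C7-C3 drops to a single bond.

You need two conventions for what comes next. Unless something else is named, barriers are counted from the complex of the two partners and given in electronic energy, in the gas phase, at B3LYP-D3(BJ)/def2-SVP. The bond orders are of Wiberg's kind, in the IAO basis and the charges are IAO charges.

Keep your eye on the gap between C8 and C7 and on the gap between O9 and C3. 26% into the stretch of the path in which the bonds change, the electronic energy at B3LYP-D3(BJ)/def2-SVP in the gas phase stands at 13.8 kcal/mol above the complex of the two partners; C8-C7 is 2.55 Å long (bond order 0.10), O9-C3 is 2.36 Å long (0.12).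

Where on this path does the transition state lie? The transition state is reached at 53% of the stretch of the path in which the bonds change.

How high is it? The computed climb comes out as a barrier of 19.7 kcal/mol at B3LYP-D3(BJ)/def2-SVP in the gas phase, in electronic energy, above the complex of the two partners. Beside it stands a barrier of 22.1 kcal/mol at ωB97M-V/def2-TZVP//B3LYP-D3(BJ)/def2-SVP in the gas phase, in electronic energy, above the complex of the two partners.

Is this transition state early or late? Early or late is judged here by the bond orders: on average the two forming bonds have come 39% of their way at the transition state (early under 40%, late over 60%), which makes it early; the place on the way, in per cent of the stretch, is a second measure.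

And what about C8-C7 and O9-C3: do they change one after the other, or together? Along the path C8-C7 and O9-C3 change together.

At what place on the path is each of them half changed? C8-C7 is half changed at 59% of the stretch of the path in which the bonds change, and O9-C3 is half changed at 61% of that stretch. The path has a single stage.

Now go on along the path, towards the right-hand side of your drawing, and read the same two labels again, C8-C7 and O9-C3. 99% into the stretch of the path in which the bonds change, the electronic energy at B3LYP-D3(BJ)/def2-SVP in the gas phase stands at 10.8 kcal/mol below the complex of the two partners; C8-C7 is 1.65 Å long (bond order 0.91), O9-C3 is 1.55 Å long (0.87).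

From the point at 99% of that stretch the energy has 8.7 kcal/mol yet to fall to the minimum at the product end of the path. For the step as a whole, the calculation gives a -19.5 kcal/mol reaction energy at B3LYP-D3(BJ)/def2-SVP in the gas phase, in electronic energy, between the minima at the two ends of the path.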